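`C[N+:2]([C-:5](c1ccc(Cl)cc1)[CH:1]=[CH2:9])=[CH2:4]`

What does exchanging the 4-chlorophenyl group on C5 for a 2-fluorophenyl group do to the ring closure `C[N+:2]([C-:5](c1ccc(Cl)cc1)[CH:1]=[CH2:9])=[CH2:4]>>C[N:2]1[C:5](c2ccc(Cl)cc2)=[CH:1][CH2:9][CH2:4]1`, which then reads `C[N+:2]([C-:5](c1ccccc1F)[CH:1]=[CH2:9])=[CH2:4]>>C[N:2]1[C:5](c2ccccc2F)=[CH:1][CH2:9][CH2:4]1`?

In both reactants N2 carries a methyl group, a formal positive charge and a double bond to the methylene end C4. C5, the neighbouring atom with the formal negative charge, carries the aryl group and the vinyl arm made up of C1 and C9. The two members differ in that aryl group alone: the chlorine stands opposite the ring carbon bonded to C5, and the fluorine stands next to it.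

C4-C9 forms, and a five-membered ring of N2, C4, C9, C1 and C5 closes. In the same step C1-C9 drops to a single bond, N2-C4 drops to a single bond, and C5-C1 rises to a double bond. The varied group therefore sits on an atom that gains a bond to C1. C5 is no end of the new bond, but its neighbours C1 and N2 are joined to C9 and C4, the two ends.

How high is the barrier in each member? Barriers are counted from the reactant at its lowest located minimum; unless something else is named they are given in electronic energy, in the gas phase, at ωB97M-V/def2-TZVP//B3LYP-D3(BJ)/def2-SVP. Set side by side, from the 2-fluorophenyl member to the 4-chlorophenyl member the barrier in electronic energy above the reactant at its lowest located minimum at ωB97M-V/def2-TZVP//B3LYP-D3(BJ)/def2-SVP in the gas phase goes down by 1.6 kcal/mol, from 10.6 kcal/mol to 9.0 kcal/mol.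

Now the two transition states. Bond orders are Wiberg bond orders in the IAO basis, at B3LYP-D3(BJ)/def2-SVP. As for the place of the saddle point on the path, the transition state is early in both members. The bond to ask about is C4-C9, the one new bond of the ring: how long is it at the saddle point, and how far has it come in each member? The two members are about the same in the C4-C9 distance and the share of its change in bond order that C4-C9 has made, all at the transition state.

Where does the step end for each member? The reaction energy in electronic energy between the separate, relaxed molecules of the two sides at ωB97M-V/def2-TZVP//B3LYP-D3(BJ)/def2-SVP in the gas phase for the 2-fluorophenyl member, -44.7 kcal/mol, is higher than that for the 4-chlorophenyl member, -46.6 kcal/mol.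

One further pair of barriers comes from the method used for the geometries. The barrier in electronic energy above the reactant at its lowest located minimum at B3LYP-D3(BJ)/def2-SVP in the gas phase for the 2-fluorophenyl member, 12.0 kcal/mol, is higher than that for the 4-chlorophenyl member, 10.7 kcal/mol.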